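`c1ccc([CH:8]=[N+:9]=[N-:2])cc1.CCOC[C:5]#[CH:3]`

Let me start with the atoms. One partner has a phenyl ring on C8, and C8 carries the chain N9 and N2. C8 also has one hydrogen. The other partner is a terminal alkyne: C3 bears a hydrogen, and C5 bears the ethoxymethyl group. The whole step, as drawn: `c1ccc([CH:8]=[N+:9]=[N-:2])cc1.CCOC[C:5]#[CH:3]>>CCOC[C:5]1=[CH:3][N:2]=[N:9][C@@H:8]1c1ccccc1`.

The step drawn here, read from left to right, is a 1,3-dipolar cycloaddition of a diazo compound to an alkyne.

Now the bonds. C8-C5 forms. N2-C3 forms. That makes two new bonds, and I read their partners off the labels: the carbon with the phenyl ring joins the carbon with the ethoxymethyl group, and the end nitrogen joins the carbon with the hydrogen. C8-N9 drops to a single bond. C5-C3 is drawn as a double bond in the product. The product ring has five atoms: C8, N9, N2, C3 and C5.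

I need a geometry. The saddle point and the minima on both sides were optimised at B3LYP-D3(BJ)/def2-SVP in gas phase. At that saddle point the reacting atoms form a ring of five atoms. Every other level I use is a single point on those geometries. So I have three questions. How high is the barrier at each level? How far apart do the levels put it? What is the reaction energy at each?

Unless the sentence names something else, read every energy as electronic energy at B3LYP-D3(BJ)/def2-SVP in the gas phase and every barrier as measured from the separated molecules.

Barriers now. At the geometry's own level, the calculation finds a 9.6 kcal/mol barrier at B3LYP-D3(BJ)/def2-SVP in the gas phase, in electronic energy, above the separated molecules. Next on my list stands a 19.2 kcal/mol barrier at B3LYP/def2-SVP//B3LYP-D3(BJ)/def2-SVP in the gas phase, in electronic energy, above the separated molecules. Then comes the other basis set, with a 13.4 kcal/mol barrier at B3LYP-D3(BJ)/def2-TZVP//B3LYP-D3(BJ)/def2-SVP in the gas phase, in electronic energy, above the separated molecules. A different functional on that basis set yields a 12.4 kcal/mol barrier at PBE0-D3(BJ)/def2-TZVP//B3LYP-D3(BJ)/def2-SVP in the gas phase, in electronic energy, above the separated molecules. The last functional on my list, on that same basis set, yields a 14.1 kcal/mol barrier at ωB97M-V/def2-TZVP//B3LYP-D3(BJ)/def2-SVP in the gas phase, in electronic energy, above the separated molecules.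

Now the two ends of the step. I write down a reaction energy of -52.4 kcal/mol at B3LYP-D3(BJ)/def2-SVP in the gas phase, in electronic energy, between the separate, relaxed molecules of the two sides. Beside it goes a reaction energy of -44.0 kcal/mol at B3LYP/def2-SVP//B3LYP-D3(BJ)/def2-SVP in the gas phase, in electronic energy, between the separate, relaxed molecules of the two sides. The other basis set brings a reaction energy of -46.2 kcal/mol at B3LYP-D3(BJ)/def2-TZVP//B3LYP-D3(BJ)/def2-SVP in the gas phase, in electronic energy, between the separate, relaxed molecules of the two sides. The next entry is a reaction energy of -56.3 kcal/mol at PBE0-D3(BJ)/def2-TZVP//B3LYP-D3(BJ)/def2-SVP in the gas phase, in electronic energy, between the separate, relaxed molecules of the two sides. I close the list with a reaction energy of -54.9 kcal/mol at ωB97M-V/def2-TZVP//B3LYP-D3(BJ)/def2-SVP in the gas phase, in electronic energy, between the separate, relaxed molecules of the two sides.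

Now the shifts in the barrier, level by level, in the same order. Taking them one at a time, set against B3LYP-D3(BJ)/def2-SVP, B3LYP/def2-SVP//B3LYP-D3(BJ)/def2-SVP raises the barrier, counted from the separated molecules, by 9.6 kcal/mol; both barriers are in electronic energy in the gas phase. On the other basis set, set against B3LYP-D3(BJ)/def2-SVP, B3LYP-D3(BJ)/def2-TZVP//B3LYP-D3(BJ)/def2-SVP raises the barrier, counted from the separated molecules, by 3.8 kcal/mol; both barriers are in electronic energy in the gas phase. Then the second functional: set against B3LYP-D3(BJ)/def2-SVP, PBE0-D3(BJ)/def2-TZVP//B3LYP-D3(BJ)/def2-SVP raises the barrier, counted from the separated molecules, by 2.8 kcal/mol; both barriers are in electronic energy in the gas phase. Last on my list, set against B3LYP-D3(BJ)/def2-SVP, ωB97M-V/def2-TZVP//B3LYP-D3(BJ)/def2-SVP raises the barrier, counted from the separated molecules, by 4.5 kcal/mol; both barriers are in electronic energy in the gas phase.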